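Bonds to make and break, labels as drawn: `COC(=O)Oc1cc[c:3](-[c:8]2[n:2][o:1][c:9](=O)[o:7]2)cc1>>COC(=O)Oc1cc[c:3]([N:2]=[C:8]=[O:7])cc1.O=[C:9]=[O:1]`. The step drawn here, read from left to right, is a loss of carbon dioxide from a dioxazolone to an isocyanate (the Lossen type). New on the product side is C3-N2. Gone from the reactant are C3-C8, N2-O1 and C9-O7. C3 passes from C8 to N2. C8-O7 rises to a double bond, and O1-C9 rises to a double bond.

Left side, one molecule: a benzene ring with the dioxazolone on one carbon and a methyl carbonate group on the carbon opposite, attached through an oxygen. The dioxazolone is a five-membered ring of two carbons, two oxygens and one nitrogen, with a carbonyl oxygen outside the ring. Its atoms run C8, N2, O1, C9, O7 and back to C8. C8 is bonded to the benzene carbon C3 and double-bonded to N2. C9 is the carbonyl carbon, between O1 and O7.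

Right side, two molecules. One is the aryl isocyanate, with the chain C3, N2, C8, O7 on the benzene ring. The other is carbon dioxide, made of O1, C9 and the carbonyl oxygen that C9 carried in the ring.

At the reacting atoms: none of C3, C8, N2, O1, C9 or O7 bears a hydrogen. C3 has two benzene ring carbons as its other neighbours on both sides of the arrow.

One set of geometries, optimised at B3LYP-D3(BJ)/def2-SVP, serves both levels; by reaction energy is meant the difference between the separate, relaxed molecules of the two sides; the comparison is of electronic energies in the gas phase. The reaction energy of this step is -40.4 kcal/mol at B3LYP-D3(BJ)/def2-SVP, -44.1 kcal/mol at B3LYP-D3(BJ)/def2-TZVP; the shift is -3.7 kcal/mol. Among the 256 steps counted for this class, the median shift is -3.9 kcal/mol and eight of ten fall between -4.5 kcal/mol and -3.5 kcal/mol; this step is among those counted and lies inside that span. For a further step of this class, take 3.9 kcal/mol off the value at B3LYP-D3(BJ)/def2-SVP, and the result estimates its reaction energy at B3LYP-D3(BJ)/def2-TZVP, with a margin of 0.6 kcal/mol (how far the span above reaches from its median); what the margin covers is the shift's spread among the counted steps, not the error of either level. Worked on this step, -40.4 kcal/mol less 3.9 kcal/mol makes -44.3 kcal/mol, where B3LYP-D3(BJ)/def2-TZVP gives -44.1 kcal/mol; 0.2 kcal/mol apart, inside the margin.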